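Which bonds are new and which are gone in the step `C/[C:8]([CH3:1])=[C:6](\C1CCC1)[CH:9]=[O:4]>>C[C:8](=[CH2:1])/[C:6](C1CCC1)=[CH:9]\[OH:4]`, and what correction does its reaction energy take? The reactant `C[C:8]([CH3:1])=[C:6]([CH:9]=[O:4])C1CCC1` is an enal: a formyl group, made up of C9 and O4, sits on C6, and a cyclobutyl group sits on the same carbon. Across the double bond, C8 bears two methyl groups. The methyl group cis to the carbonyl group is C1, and it holds H1, the hydrogen that moves; the other methyl group stands cis to the cyclobutyl group. The step drawn here, read from left to right, is a [1,5] sigmatropic shift of hydrogen from a methyl group, cis to the carbonyl group, to the oxygen of an enone or enal, giving a dienol. The product `[CH2:1]=[C:8](C)/[C:6](=[CH:9]\[OH:4])C1CCC1` is a dienol, in which C1 is a methylene end on C8 and O4 is the oxygen of a hydroxyl group on C9. The new bond on the product side is H1-O4, and the bond that is gone is H1-C1. The five atoms C1, C8, C6, C9 and O4 form the chain that links the two ends of this shift. Along it, C1-C8 rises to a double bond and C6-C9 rises to a double bond, while C8-C6 drops to a single bond and C9-O4 drops to a single bond. Across the new double bond, as drawn, the hydroxyl group on C9 stands cis to C8 and trans to the cyclobutyl group. The two reaction energies told here are taken between the reactant and the product, each at its lowest located minimum, as the product side's energy less the reactant side's; throughout this class one molecule becomes another; geometries, harmonic frequencies and energies are all computed at B3LYP-D3(BJ)/def2-SVP in the gas phase. This step has an electronic reaction energy of 8.6 kcal/mol; with zero-point energy it stands at 9.5 kcal/mol: a correction of +0.9 kcal/mol. Every vibration keeps some energy even at absolute zero, its zero-point energy; the number of molecules stays the same, so no free motion is traded for vibration: the correction comes from vibrations that have grown stiffer or softer. Leaving the class aside and counting all 14,077 computed steps in which one molecule becomes another, none larger than 26 non-hydrogen atoms, the correction has a median of 0.0 kcal/mol, and four in five lie between -0.9 kcal/mol and +1.8 kcal/mol; for any such step of a class not counted here the electronic reaction energy stands as the estimate; margin 1.8 kcal/mol. Among 153 counted steps of this class the median correction is +0.8 kcal/mol; +0.5 kcal/mol to +1.0 kcal/mol holds four in five; this step lies inside that range. The class's rule gives a further step's reaction energy with zero-point energy as its electronic reaction energy plus 0.8 kcal/mol, give or take 0.3 kcal/mol, that range's farthest reach from its median; the margins told here describe the correction's spread, not the reaction energy's accuracy. On this step the coarser rule adds nothing: 8.6 kcal/mol against 9.5 kcal/mol computed, 0.9 kcal/mol apart, inside the coarser rule's margin of 1.8 kcal/mol. The class's rule, worked likewise: 8.6 kcal/mol plus 0.8 kcal/mol gives 9.4 kcal/mol, 0.1 kcal/mol from the computed 9.5 kcal/mol, inside the class's margin of 0.3 kcal/mol; on this step the class's rule is the closer of the two.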